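I start with the bonds to make and break, and I read them off `CO/[C:5](=[N:1]\C)[N-:7][N+:2]#[C:3]c1ccco1>>CO[c:5]1[n:1](C)[c:3](-c2ccco2)[n:2][n:7]1`. C3-N1 is the new bond. Nothing is drawn as breaking. The open chain runs N1, C5, N7, N2, C3, and its two ends are the atoms that meet. The product has a ring of five atoms. The drawing also shifts a double bond: C5-N1 drops to a single bond, and N7-C5 rises to a double bond, while N2-C3 drops from a triple bond to a double bond. The left side carries a negative charge on N7 and a positive charge on N2. The right side carries neither. The furan ring stays on C3 on both sides, the methoxy group stays on C5, and the methyl group stays on N1.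

As drawn, from left to right, this step is a ring closure of an N-imidoyl nitrile imine to a 4H-1,2,4-triazole.

Now the energy. How high is the barrier? Which number do I call the barrier? How far does that number move with the kind of energy, the level and the medium? I need a convention before I answer. Unless something else is named, an energy here is an electronic energy at ωB97M-V/def2-TZVP on geometries from B3LYP-D3(BJ)/def2-SVP in the gas phase and a barrier is counted from the minimum at the reactant end of the path. On that footing, the calculation gives a barrier that comes to 3.5 kcal/mol in electronic energy above the minimum at the reactant end of the path at ωB97M-V/def2-TZVP//B3LYP-D3(BJ)/def2-SVP in the gas phase.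

I go through the kinds of energy one at a time. With zero-point energy I get a barrier that comes to 3.1 kcal/mol in electronic energy with zero-point energy above the minimum at the reactant end of the path at ωB97M-V/def2-TZVP//B3LYP-D3(BJ)/def2-SVP in the gas phase. Enthalpy comes next, as a barrier that comes to 2.6 kcal/mol in enthalpy above the minimum at the reactant end of the path at ωB97M-V/def2-TZVP//B3LYP-D3(BJ)/def2-SVP in the gas phase. Then I reach free energy, with a barrier that comes to 4.2 kcal/mol in free energy (harmonic, 1 atm) above the minimum at the reactant end of the path at ωB97M-V/def2-TZVP//B3LYP-D3(BJ)/def2-SVP in the gas phase. The low modes get their own treatment in a barrier that comes to 3.9 kcal/mol in free energy (low modes after Grimme, 1 atm) above the minimum at the reactant end of the path at ωB97M-V/def2-TZVP//B3LYP-D3(BJ)/def2-SVP in the gas phase.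

The standard state of a dissolved species is the fixed reference concentration at which its free energy is quoted. With that choice, the harmonic treatment gives a barrier that comes to 4.2 kcal/mol in free energy (harmonic, 1 M) above the minimum at the reactant end of the path at ωB97M-V/def2-TZVP//B3LYP-D3(BJ)/def2-SVP in the gas phase. The low-mode treatment gives a barrier that comes to 3.9 kcal/mol in free energy (low modes after Grimme, 1 M) above the minimum at the reactant end of the path at ωB97M-V/def2-TZVP//B3LYP-D3(BJ)/def2-SVP in the gas phase.

Now I hold the structures and change the level. Keeping the structures of the saddle point and of the minima on both sides as B3LYP-D3(BJ)/def2-SVP gave them, the barrier in electronic energy above the minimum at the reactant end of the path in the gas phase is 4.7 kcal/mol at B3LYP-D3(BJ)/def2-SVP, 5.9 kcal/mol at M06-2X/6-31G(d), 6.6 kcal/mol at M06-2X/def2-TZVP, 4.6 kcal/mol at PBE0-D3(BJ)/def2-TZVP and 3.5 kcal/mol at ωB97M-V/def2-TZVP. Next I take each shift on its own. With B3LYP-D3(BJ)/def2-SVP as the reference, M06-2X/6-31G(d)//B3LYP-D3(BJ)/def2-SVP gives a barrier, counted from the minimum at the reactant end of the path, that is 1.2 kcal/mol higher, in electronic energy in the gas phase. Then, with B3LYP-D3(BJ)/def2-SVP as the reference, M06-2X/def2-TZVP//B3LYP-D3(BJ)/def2-SVP gives a barrier, counted from the minimum at the reactant end of the path, that is 1.9 kcal/mol higher, in electronic energy in the gas phase. Last of the three, with B3LYP-D3(BJ)/def2-SVP as the reference, PBE0-D3(BJ)/def2-TZVP//B3LYP-D3(BJ)/def2-SVP moves the barrier, counted from the minimum at the reactant end of the path, by no more than 0.1 kcal/mol, in electronic energy in the gas phase: the two values count as about the same.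

Solvent comes last, with two continuum models for each of two solvents. At B3LYP-D3(BJ)/def2-SVP, in electronic energy, a conductor-like polarizable continuum model of acetonitrile in place of the gas phase moves the barrier, counted from the minimum at the reactant end of the path, by 0.4 kcal/mol: the two values count as about the same. Also, at B3LYP-D3(BJ)/def2-SVP, in electronic energy, the SMD (solvation model based on density) continuum model of acetonitrile in place of the gas phase moves the barrier, counted from the minimum at the reactant end of the path, by 0.5 kcal/mol: the two values count as about the same. I turn to the second solvent. At B3LYP-D3(BJ)/def2-SVP, in electronic energy, a conductor-like polarizable continuum model of toluene in place of the gas phase moves the barrier, counted from the minimum at the reactant end of the path, by 0.3 kcal/mol: the two values count as about the same. Likewise, at B3LYP-D3(BJ)/def2-SVP, in electronic energy, the SMD (solvation model based on density) continuum model of toluene in place of the gas phase moves the barrier, counted from the minimum at the reactant end of the path, by 0.5 kcal/mol: the two values count as about the same.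

Where does the step lead? The step shows a -50.9 kcal/mol reaction energy in electronic energy between the minima at the two ends of the path at B3LYP-D3(BJ)/def2-SVP in the gas phase. The step ends with a -59.0 kcal/mol reaction energy in electronic energy between the minima at the two ends of the path at ωB97M-V/def2-TZVP//B3LYP-D3(BJ)/def2-SVP in the gas phase.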